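In `[NH:5]=[CH2:2].C=[CH:1][CH:8](NC)[OH:3]>>CN[CH:8]=[O:3].C=[CH:1][CH2:2][NH2:5]`, the left side holds two molecules: methanimine, with two hydrogens on C2 and one on N5, and a hemiaminal whose saturated carbon C8 bears one hydrogen, the hydroxyl group O3-H3, a methylamino group and a vinyl group attached through C1. Sorted by what happens to the bonds, this step stands with steps that start from two molecules, from a public data set, recomputed at one level, in which likewise a carbon-carbon bond forms, a hydrogen-nitrogen bond forms, a carbon-carbon bond breaks, a hydrogen-oxygen bond breaks, a carbon-oxygen single bond becomes a double bond and a carbon-nitrogen double bond becomes a single bond. For the class it counts which bonds change and which of them share an atom, nothing else in the molecules; no member has more than 10 non-hydrogen atoms. The imine carbon C2 is the atom that receives carbon: C1, the inner carbon of the vinyl group, carries one hydrogen and a double bond to the terminal methylene, and a single bond joins it to C8. The imine nitrogen N5 is the atom that receives hydrogen: H3 stands on O3, and O3 stands on C8. C2-C1 forms as the new carbon-carbon bond, and C1-C8 breaks. N5-H3 forms, and H3-O3 breaks. C8-O3 rises to a double bond, and C2-N5 drops to a single bond. At the saddle point C2, C1, C8, O3, H3 and N5 form a ring of six atoms, with C1 between C2 and C8 and H3 between O3 and N5. New in the products are an amide and a primary amine: in the formamide, C8 now bears O3 as a carbonyl oxygen, and in allylamine, C2 bears the vinyl group and N5 bears two hydrogens. The two barriers told here count from the separated molecules; in this class two molecules meet at the saddle point; all at B3LYP-D3(BJ)/def2-SVP, geometries and harmonic frequencies too, as ideal gases at 298.15 K and 1 atm each. Three terms lead from the electronic barrier to the free energy of activation: zero-point energy, thermal enthalpy, and minus the temperature times the entropy, each as a change. This step has an electronic barrier of 33.1 kcal/mol; in free energy it stands at 44.9 kcal/mol: a correction of +11.8 kcal/mol. At the saddle point the two partners travel and tumble as one body; the free motion that is lost shows in the entropy term, +12.6 kcal/mol by itself. In the 129 steps counted for this class the median correction is +11.1 kcal/mol, four in five from +9.9 kcal/mol to +12.4 kcal/mol; this step's correction lies inside that range. On a further step of the class add 11.1 kcal/mol to the electronic barrier and keep a margin of 1.3 kcal/mol: that held in at least four of five counted steps. Tried on this step: 33.1 kcal/mol and 11.1 kcal/mol add up to 44.2 kcal/mol; the calculation gives 44.9 kcal/mol: 0.7 kcal/mol off, inside the margin. On the same geometries the more reliable ωB97M-V/def2-TZVP gives this step an electronic barrier of 45.7 kcal/mol.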